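Pair to keep straight: `CC(C)(C)OC(=O)[C@@:8]1(C)[CH2:3][C:2](=O)[O:5]1>>CC(C)(C)OC(=O)[C:8](C)=[CH2:3].O=[C:2]=[O:5]` and `CCC[C@@:8]1(C)[CH2:3][C:2](=O)[O:5]1>>CCC[C:8](C)=[CH2:3].O=[C:2]=[O:5]`.

The pair shown is made of two reactions of a single class: from left to right as drawn, a loss of carbon dioxide from a beta-lactone ([2+2] cycloreversion to an alkene) each time.

Both reactions share their core: each left-hand side is a single molecule with a four-membered beta-lactone ring. That ring runs C8, C3, C2, O5 and back to C8, with a carbonyl oxygen outside the ring on C2 and a methyl group on C8. Each right-hand side is two separate molecules: carbon dioxide and an alkene. Two ring bonds are gone on the right, C3-C2 and C8-O5, and the ring with them. C3-C8 rises to a double bond, with C3 now a methylene end of the alkene. O5-C2 rises to a double bond too, and C2 now stands in carbon dioxide, bound to O5 and to its carbonyl oxygen.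

The one group that changes is the other substituent on C8. In the tert-butoxycarbonyl member it is the tert-butoxycarbonyl group, joined through its carbonyl carbon; in the propyl member it is a propyl chain, joined through its end carbon. On the left-hand side that group sits directly on C8, a ring carbon whose bonds change. On the right-hand side it sits on C8 again, now a carbon of the alkene double bond.

The same structures, those optimised in the gas phase, are used in both media; the reaction energies compared are electronic ones, from the single level B3LYP-D3(BJ)/def2-SVP; right-hand side less left-hand side, taken between the separate, relaxed molecules of the two sides: that is either member's reaction energy; which member has the lower, that is the more negative, reaction energy is said only for differences above 1.0 kcal/mol.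

The tert-butoxycarbonyl member has a reaction energy of -10.7 kcal/mol in the gas phase, the propyl member one of -6.1 kcal/mol: a difference of 4.6 kcal/mol, and the tert-butoxycarbonyl member lies lower.

In a conductor-like polarizable continuum model of acetonitrile the tert-butoxycarbonyl member shows a reaction energy of -8.0 kcal/mol, the propyl member one of -2.6 kcal/mol: the tert-butoxycarbonyl member is lower in reaction energy by 5.4 kcal/mol.

The difference, the propyl member's reaction energy less the tert-butoxycarbonyl member's, is itself a reaction energy: that of a formal exchange, the propyl member's reaction run forwards and the tert-butoxycarbonyl member's run backwards.

Between the gas phase and the conductor-like model of acetonitrile the shifts in reaction energy are +2.7 kcal/mol for the tert-butoxycarbonyl member, +3.5 kcal/mol for the propyl member; that takes the difference from +4.6 kcal/mol to +5.4 kcal/mol: a change of 0.8 kcal/mol.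

For this class the count runs over 196 pairs, which draw on 106 reactions: the median shift of a reaction energy is 2.7 kcal/mol in size, the median change of a difference 0.6 kcal/mol; eight in ten differences change by 1.0 kcal/mol or less; for the 140 pairs that can be ranked in the gas phase, the ranking in the conductor-like model of acetonitrile is the same in 120, reversed in none and too close to call in 20; that count includes this pair.

If the pair is a new one of this class, take the difference as it stands in the gas phase and use that value in the conductor-like model of acetonitrile: eight pairs out of ten stay within 1.0 kcal/mol; the lower member stays the lower in 120 of 140 pairs that can be ranked; single reaction energies are shifted at least twice as much, 2.7 kcal/mol against 0.6 kcal/mol in the median; agreement between the two settings is counted; the accuracy of the continuum model is a separate matter.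

This pair's own difference changes by 0.8 kcal/mol between the two settings, within the rule's 1.0 kcal/mol; the tert-butoxycarbonyl member stays the lower member, in the gas phase and in the conductor-like model of acetonitrile.

How often such an estimate holds was counted on some computed cases of the class; for further cases it may hold less often.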